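`C[C@H:6]1[CH2:5][C@@:8]1(N)[CH:4]=O`

Notes to self on the formyl shift that opens the aminocyclopropane. The reacting atoms C4, C6, C5 and C8 form a ring of four atoms at the transition state, and every bond that changes lies among these four.

The reactant is `C[C@H:6]1[CH2:5][C@@:8]1(N)[CH:4]=O`. It has a three-membered ring made of C6, C5 and C8. C6 carries the methyl group. C8 carries the amino group and the aldehyde carbon C4. C5 is the methylene corner. The product is `C[C@H:6]([CH:4]=O)[C:8](N)=[CH2:5]`, an open chain in which C4 sits on C6 and C5 is a terminal methylene carbon on C8.

Reading the change off the two drawings: C6-C4 forms, C8-C4 breaks, C6-C5 breaks, and C8-C5 rises to a double bond. The aldehyde group moves from one ring carbon to its neighbour while the ring opens on the side opposite to the amino carbon.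

Questions to carry along the path. Does the aldehyde carbon attach to C6 while it is still held by C8, or does it let go beforehand? Where does the ring opening at C5 stand relative to the new bond? Where on the path does the top of the climb lie, and how high is it?

Two conventions are needed for what comes next. On bonding, by bond order is meant the Wiberg bond order in the IAO basis. On energies, barriers are counted from the minimum at the reactant end of the path; unless something else is named they are given in electronic energy, in the gas phase, at B3LYP-D3(BJ)/def2-SVP.

Start near the reactant side and look at C4, which has two ring carbons within reach, and at the ring bond from C6 to C5. In the computed path, at 24% of the stretch of the path in which the bonds change the electronic energy at B3LYP-D3(BJ)/def2-SVP in the gas phase is 32.0 kcal/mol above the minimum at the reactant end of the path, with C6-C4 at 1.87 Å (bond order 0.50), C8-C4 at 1.49 Å (0.99), C6-C5 at 1.52 Å (0.98).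

Next thing to watch is the same three contacts close to the top of the climb, with attention on what still holds C4 to C8 and what is left between C6 and C5. There, at 75% of that stretch the energy is 63.1 kcal/mol, with C6-C4 at 1.50 Å (bond order 0.97), C8-C4 at 1.69 Å (0.64), C6-C5 at 2.31 Å (0.33).

Where exactly is the saddle point? According to the calculation, the transition state comes at 73% of the stretch of the path in which the bonds change. As a verdict on its position, judged by how far the bond changes have come, the transition state is late.

Now the sequence question for the aldehyde carbon, which touches two of the changing bonds. Along the path C8-C4 lags behind C6-C4. For the new bond and the ring opening, along the path C6-C4 changes before C6-C5. Is there any resting place in between? The path has a single stage.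

Last, the height of the climb. The path's own top corresponds to a 63.4 kcal/mol barrier in electronic energy above the minimum at the reactant end of the path at B3LYP-D3(BJ)/def2-SVP in the gas phase. A single-point energy on the same geometries gives a 65.0 kcal/mol barrier in electronic energy above the minimum at the reactant end of the path at ωB97M-V/def2-TZVP//B3LYP-D3(BJ)/def2-SVP in the gas phase.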